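Which number is the barrier for this azide and this alkyne, when so many different values get quoted for one saddle point?

Let us begin with the drawing, because every one of those values belongs to the same event: `C[N:9]=[N+:2]=[N-:1].c1cc([C:8]#[CH:7])ccn1>>C[n:9]1[n:2][n:1][cH:7][c:8]1-c1ccncc1`. The azide carries a methyl group on N9, and N1 is its far, unsubstituted end. The alkyne has a pyridine ring on C8, while C7 at the other end bears only hydrogen. The bonds N9-C8 and N1-C7 form. The product is a five-membered ring of three nitrogens and two carbons, with the methyl group and the pyridine ring on neighbouring ring atoms. As drawn, from left to right, this step is a 1,3-dipolar cycloaddition of an azide to an alkyne.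

The forecaster reasoned that the electron-withdrawing pyridine ring would lower the alkyne's empty orbital and speed the addition somewhat. It expected the methyl group on N9 beside the ring on C8 to put this orientation a little above the alternative. The forecaster thought that bending the linear azide and alkyne would cost energy on the way up. The forecaster reasoned that two pi bonds would become two sigma bonds, which would make the step strongly downhill.

Now for the first value. The level is ωB97M-V/def2-TZVP//B3LYP-D3(BJ)/def2-SVP in the gas phase, the energies are given in electronic energy and a barrier is counted from the separated molecules, unless something else is named. The calculation arrives at a barrier that comes to 18.4 kcal/mol above the separated molecules, in electronic energy at ωB97M-V/def2-TZVP//B3LYP-D3(BJ)/def2-SVP in the gas phase. The blind forecast of 25.0 kcal/mol for the barrier in electronic energy above the separated molecules at ωB97M-V/def2-TZVP//B3LYP-D3(BJ)/def2-SVP in the gas phase came out 6.6 kcal/mol too high.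

That value is only the first kind of energy. Zero-point energy is the vibrational energy that a molecule keeps even in its lowest state. With that term included, the saddle point stands at a barrier that comes to 19.2 kcal/mol above the separated molecules, in electronic energy with zero-point energy at ωB97M-V/def2-TZVP//B3LYP-D3(BJ)/def2-SVP in the gas phase. Enthalpy brings us to a barrier that comes to 18.7 kcal/mol above the separated molecules, in enthalpy at ωB97M-V/def2-TZVP//B3LYP-D3(BJ)/def2-SVP in the gas phase. Free energy then presents a barrier that comes to 30.7 kcal/mol above the separated molecules, in free energy (harmonic, 1 atm) at ωB97M-V/def2-TZVP//B3LYP-D3(BJ)/def2-SVP in the gas phase. Treating the low modes after Grimme yields a barrier that comes to 31.5 kcal/mol above the separated molecules, in free energy (low modes after Grimme, 1 atm) at ωB97M-V/def2-TZVP//B3LYP-D3(BJ)/def2-SVP in the gas phase.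

The standard state is the remaining choice. Harmonic modes give a barrier that comes to 28.8 kcal/mol above the separated molecules, in free energy (harmonic, 1 M) at ωB97M-V/def2-TZVP//B3LYP-D3(BJ)/def2-SVP in the gas phase, and the Grimme treatment gives a barrier that comes to 29.6 kcal/mol above the separated molecules, in free energy (low modes after Grimme, 1 M) at ωB97M-V/def2-TZVP//B3LYP-D3(BJ)/def2-SVP in the gas phase.

So far every count began at the separated molecules. The two partners also form a complex at the reactant end of the path, and that minimum is a second starting point. That start yields a barrier that comes to 22.7 kcal/mol above the complex of the two partners, in electronic energy at ωB97M-V/def2-TZVP//B3LYP-D3(BJ)/def2-SVP in the gas phase. In free energy it yields a barrier that comes to 25.0 kcal/mol above the complex of the two partners, in free energy (harmonic, 1 M) at ωB97M-V/def2-TZVP//B3LYP-D3(BJ)/def2-SVP in the gas phase. Counted from the complex of the two partners the barrier in electronic energy at B3LYP-D3(BJ)/def2-SVP in the gas phase is 6.0 kcal/mol higher than counted from the separated molecules. The depth of the complex is no sharp number here: in a double-zeta basis close partners borrow each other's basis functions, and that lowers both the complex and the transition state by a few kcal/mol against the separated molecules.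

Finally, consider where the step leads. The path ends with a reaction energy of -70.2 kcal/mol between the minima at the two ends of the path, in electronic energy at ωB97M-V/def2-TZVP//B3LYP-D3(BJ)/def2-SVP in the gas phase. The geometry level reports a reaction energy of -68.2 kcal/mol between the minima at the two ends of the path, in electronic energy at B3LYP-D3(BJ)/def2-SVP in the gas phase. The relaxed molecules show a reaction energy of -74.5 kcal/mol between the separate, relaxed molecules of the two sides, in electronic energy at ωB97M-V/def2-TZVP//B3LYP-D3(BJ)/def2-SVP in the gas phase. The blind forecast of -62.0 kcal/mol for the reaction energy in electronic energy between the separate, relaxed molecules of the two sides at ωB97M-V/def2-TZVP//B3LYP-D3(BJ)/def2-SVP in the gas phase came out 12.5 kcal/mol too high.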